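A: The forecaster pictured one event on seeing `O[CH:1]1OC(O)(O)[CH:5]1[OH:4]` beside `O=CC(O)(O)OCO`. It reasoned that the hydroxyl hydrogen would cross over while the carbon-carbon bond of the ring gave way.

B: Let me read the drawing for myself. The reactant is a four-membered ring of three carbons and one oxygen. C1 carries a hydroxyl group and is joined to the ring oxygen. C5 carries the hydroxyl group made of O4 and H4.

A: Yes, and the changes are these. C1-C5 breaks, O4-H4 breaks, C1-H4 forms. In the drawn product O4 is doubly bonded to C5, an aldehyde at the end of an open chain.

B: The reacting atoms are then C1, C5, O4 and H4. How did the forecaster get from there to a barrier?

A: The forecaster argued that a hydrogen bridging two atoms that are pulled apart should be costly. It thought that the overlap of that hydrogen with both partners would be poor.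

B: Did it see anything to soften that?

A: Two things. The forecaster reasoned that opening the small ring would help the transition state. It also expected the neighbouring oxygens to feed electron density toward C1, and it thought the carbonyl growing at C5 would pull the reaction along. The guessed barrier should therefore be that of a softened fragmentation of this type.

B: And the geometry?

A: The forecaster expected C1-C5 to be stretched a good way toward cleavage. It pictured H4 still shared between O4 and C1, and it thought that the new bond to C1 would be somewhat longer than a normal one. Breaking advanced, hydrogen still shared: the forecaster concluded that the transition state would be central.

B: Then to the optimised structures, geometry to begin with. Where does the carbon-carbon bond start?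

A: The ring has C1-C5 measuring 1.55 Å at the reactant end of the path. The saddle point shows C1-C5 measuring 1.91 Å at the transition state. On that distance, the forecast of 2.05 Å for C1-C5 was 0.14 Å too long, which counts as a hit.

B: Now the hydrogen.

A: It sets out with O4-H4 measuring 0.97 Å at the reactant end of the path. In the four-atom ring of reacting atoms one finds O4-H4 measuring 1.36 Å at the transition state and C1-H4 measuring 1.59 Å. The forecast of 1.35 Å for C1-H4 was 0.24 Å too short.

B: What is actually moving at that point?

A: The vibrational analysis returns a single imaginary frequency of 1835i cm-1. Within that mode, C1-H4 makes up 55% of the stretching of the three forming and breaking bonds in the imaginary mode, and O4-H4 makes up 44% of the stretching of the three forming and breaking bonds in the imaginary mode. For the carbon-carbon bond, C1-C5 makes up 1% of the stretching of the three forming and breaking bonds in the imaginary mode.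

B: How far has each bond come? I want the definitions stated before any such figure.

A: For the definitions, the bond orders are of Wiberg's kind, in the IAO basis and the charges are IAO charges, at B3LYP-D3(BJ)/def2-SVP. Bond by bond: O4-H4 stands at 73% of its change in bond order at the transition state, C1-C5 stands at 51% of its change in bond order, and C1-H4 stands at 16% of its change in bond order.

B: And a pairwise statement on the new bond?

A: At the transition state, O4-H4 is further along than C1-H4. Likewise, at the transition state, C1-H4 is less advanced than C1-C5. The spread is summarised by a synchronicity of 0.67 at the transition state.

B: Does the path pause anywhere?

A: On that, the path has a single stage.

B: Then the location of the saddle point along it.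

A: Across the set, the three forming and breaking bonds have made 47% of their change in bond order on average at the transition state. As to the position, the blind forecast that the transition state would be central holds: this is a central transition state.

B: Do the charges move with the hydrogen?

A: H4 goes from H4 with a charge of 0.35 e at the reactant end of the path to H4 with a charge of 0.38 e at the transition state. O4 goes from O4 with a charge of -0.52 e at the reactant end of the path to O4 with a charge of -0.61 e at the transition state.

B: Energies are left. Under what convention?

A: A word on that: what follows is electronic energy at M06-2X/def2-TZVP on geometries from B3LYP-D3(BJ)/def2-SVP in the gas phase wherever nothing else is named, with each barrier counted from the minimum at the reactant end of the path. The two ends of the path are separated by a reaction energy in electronic energy between the minima at the two ends of the path at M06-2X/def2-TZVP//B3LYP-D3(BJ)/def2-SVP in the gas phase that comes to -2.9 kcal/mol.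

B: And the height of the saddle point between them?

A: The calculation finds a barrier in electronic energy above the minimum at the reactant end of the path at M06-2X/def2-TZVP//B3LYP-D3(BJ)/def2-SVP in the gas phase that comes to 82.2 kcal/mol. The blind forecast of 42.0 kcal/mol for the barrier in electronic energy above the minimum at the reactant end of the path at M06-2X/def2-TZVP//B3LYP-D3(BJ)/def2-SVP in the gas phase was 40.2 kcal/mol too low.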